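How high is the barrier of this step, `CC[S@:1]([CH2:7][CH3:9])=[N:5]C(=O)C(F)(F)F>>[CH2:9]=[CH2:7].CC[S:1][NH:5]C(=O)C(F)(F)F`, and how far does that number depend on the level of theory?

Start with the bonds. H9-N5 forms, H9-C9 breaks, C7-S1 breaks, S1-N5 drops to a single bond, and C9-C7 rises to a double bond. Now read the left side of the drawing. The sulfur S1 carries two ethyl groups and the nitrogen N5, and N5 carries a trifluoroacetyl group. C7 is the methylene carbon of one ethyl group, bound to S1, and C9 is the methyl carbon next to it, which holds H9. That ethyl group leaves S1 as the alkene, and H9 lands on N5. On the right side, S1 keeps its other ethyl group and stays bound to N5. The step drawn here, read from left to right, is a syn elimination of a sulfilimine over five centres, the nitrogen taking the beta hydrogen, giving an alkene and a sulfenamide.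

The calculation located the saddle point and the minima on both sides at B3LYP-D3(BJ)/def2-SVP, the geometry's own level. Every other level in this answer is a single point on those geometries. That leaves three questions. What does each level give for the barrier of this one saddle point? What does each give for the reaction energy? And how far does each barrier stand from the figure at the geometry's own level?

Before any energy, one convention: unless something else is named, an energy here is an electronic energy at B3LYP-D3(BJ)/def2-SVP in the gas phase and a barrier is counted from the reactant at its lowest located minimum. The saddle point stands at a barrier of 25.4 kcal/mol at B3LYP-D3(BJ)/def2-SVP in the gas phase, in electronic energy, above the reactant at its lowest located minimum. Remove the dispersion term from that level and the calculation has a barrier of 25.1 kcal/mol at B3LYP/def2-SVP//B3LYP-D3(BJ)/def2-SVP in the gas phase, in electronic energy, above the reactant at its lowest located minimum. Now come a different functional and basis set, in two single points. The first of them gives a barrier of 36.8 kcal/mol at ωB97M-V/def2-TZVP//B3LYP-D3(BJ)/def2-SVP in the gas phase, in electronic energy, above the reactant at its lowest located minimum. The second comes to a barrier of 35.5 kcal/mol at ωB97X-D/def2-TZVP//B3LYP-D3(BJ)/def2-SVP in the gas phase, in electronic energy, above the reactant at its lowest located minimum.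

Now the two sides of the step, with the levels in the same order. The optimised structures give a 2.3 kcal/mol reaction energy at B3LYP-D3(BJ)/def2-SVP in the gas phase, in electronic energy, between the separate, relaxed molecules of the two sides. Removing the dispersion term gives a -3.4 kcal/mol reaction energy at B3LYP/def2-SVP//B3LYP-D3(BJ)/def2-SVP in the gas phase, in electronic energy, between the separate, relaxed molecules of the two sides. The first single point has a 6.9 kcal/mol reaction energy at ωB97M-V/def2-TZVP//B3LYP-D3(BJ)/def2-SVP in the gas phase, in electronic energy, between the separate, relaxed molecules of the two sides. The second has a 6.8 kcal/mol reaction energy at ωB97X-D/def2-TZVP//B3LYP-D3(BJ)/def2-SVP in the gas phase, in electronic energy, between the separate, relaxed molecules of the two sides.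

Back to the barrier, and to the distance of each level from the geometry's own. Take the dispersion term alone. At B3LYP-D3(BJ)/def2-SVP, in electronic energy, the D3(BJ) dispersion term moves the barrier, counted from the reactant at its lowest located minimum, by 0.3 kcal/mol: the two values count as about the same. Turning to the two other levels, from B3LYP-D3(BJ)/def2-SVP to ωB97M-V/def2-TZVP//B3LYP-D3(BJ)/def2-SVP the barrier, counted from the reactant at its lowest located minimum, rises by 11.4 kcal/mol; both barriers are in electronic energy in the gas phase. And for the last one, from B3LYP-D3(BJ)/def2-SVP to ωB97X-D/def2-TZVP//B3LYP-D3(BJ)/def2-SVP the barrier, counted from the reactant at its lowest located minimum, rises by 10.1 kcal/mol; both barriers are in electronic energy in the gas phase.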